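Notes to self on this step: `CO[c:5]1[cH:9][cH:4]o[cH:8]1.COC(=O)OC[CH:1]=[O:2]>>COC(=O)OC[C@@H:1]1[C@H:4]2O[C@H:8]([C:5](OC)=[CH:9]2)[O:2]1`.

The forecaster's first thought: the five-membered ring would serve as the diene with C4 and C8 as its ends, and the aldehyde carbonyl would serve as the heterodienophile. As drawn, from left to right, this step is a hetero-Diels-Alder reaction of a diene with a heterodienophile. Partner A is `CO[c:5]1[cH:9][cH:4]o[cH:8]1`, which bears C4, C5, C8 and C9, and partner B is `COC(=O)OC[CH:1]=[O:2]`, which bears C1 and O2.

Reading the drawing first. In the product C4 is bonded to C1 and C8 is bonded to O2. Two bonds form, C4-C1 and C8-O2. C9-C5 rises to a double bond. C4-C9 and C5-C8 drop to single bonds, and C1-O2 drops to a single bond. The new ring holds C1, C4, C9, C5, C8 and O2, six atoms in all, and the ring oxygen of partner A stays as a bridge between C4 and C8. The methoxy group stands on C5, whose neighbours are C8 and C9. C1 carries the methylene that links it to the carbonate group.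

The forecaster reasoned that the methoxy group on C5 would feed electron density into the diene. It reasoned that C8 would then be the more nucleophilic end of the diene and C4 the less activated end. To the forecaster C1 was the electrophilic site of the carbonyl and O2 the nucleophilic one. The forecaster concluded that pairing C1 with C4 would be electronically mismatched. Bond formation should then be strongly asynchronous. The forecaster also expected the ring to be a reluctant diene and the uncatalysed aldehyde to be a weak dienophile. Both points were expected to push the barrier up. The forecaster argued that C4-C1 should lead and that C8-O2 should trail. It reasoned that the carbonyl oxygen would hold back from C8 until the carbon bond had come a good way. The forecaster judged the transition state to be central, since the ring would have to give up its stabilization while one bond would lead.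

Now the calculation, starting with the geometry. The transition state is endo, and its reacting atoms form a ring of six atoms. The path has a single stage.

On the carbon side the path shows a C4-C1 distance of 1.57 Å at the product end of the path and a C4-C1 distance of 1.86 Å at the transition state. The forecast of 2.05 Å for C4-C1 turned out 0.19 Å too long.

The other new bond comes with a C8-O2 distance of 1.45 Å at the product end of the path and a C8-O2 distance of 2.05 Å at the transition state. The forecast of 2.45 Å for C8-O2 turned out 0.40 Å too long.

Next, how far the bonds have come. The bond orders are of Wiberg's kind, in the IAO basis and the charges are IAO charges, at B3LYP-D3(BJ)/def2-SVP. The optimised structure has C4-C1 with a bond order of 0.60 at the transition state and C8-O2 with a bond order of 0.34. It also has C9-C5 with a bond order of 1.51, C4-C9 with a bond order of 1.20 and C5-C8 with a bond order of 1.20. Partner B contributes C1-O2 with a bond order of 1.34. C4-C1 has covered 64% of the way to its product bond order, and C8-O2 has covered 38% of the way to its product bond order. On average the two forming bonds stand at 51% of their change in bond order. C4-C1 is further along than C8-O2 at the transition state. The two new bonds show a synchronicity of 0.75 at the transition state. The blind forecast that the transition state would be central holds: the saddle point is central.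

Now the charge. Partner A has given up 0.33 e of charge at the transition state, and partner B has taken up 0.33 e of charge at the transition state. The carbonyl carbon goes with 0.27 e on C1 at the reactant end of the path and 0.12 e on C1 at the transition state. Its oxygen goes with -0.39 e on O2 at the reactant end of the path and -0.51 e on O2 at the transition state.

Then the orbitals. Partner A offers the HOMO of partner A at -5.9 eV at B3LYP-D3(BJ)/def2-SVP, and partner B offers the LUMO of partner B at -1.0 eV at B3LYP-D3(BJ)/def2-SVP. The gap from the HOMO of partner A to the LUMO of partner B at B3LYP-D3(BJ)/def2-SVP, 4.9 eV, is smaller than the gap from the HOMO of partner B to the LUMO of partner A at B3LYP-D3(BJ)/def2-SVP, 7.6 eV.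

Energies come last in these notes. Here the level is ωB97X-D/def2-TZVP//B3LYP-D3(BJ)/def2-SVP in the gas phase, energies are told in electronic energy and a barrier is measured from the separated molecules, save where something else is named. Between the two ends of the step stands a -1.1 kcal/mol reaction energy between the separate, relaxed molecules of the two sides, in electronic energy at ωB97X-D/def2-TZVP//B3LYP-D3(BJ)/def2-SVP in the gas phase.

What does it cost to reach the saddle point? The 28.3 kcal/mol of electronic energy to distort partner A, the 23.1 kcal/mol of electronic energy to distort partner B and the electronic interaction energy of -32.4 kcal/mol between them add up to the barrier of 19.0 kcal/mol in electronic energy above the separated molecules at B3LYP-D3(BJ)/def2-SVP in the gas phase.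

For toluene, going from the gas phase to the SMD (solvation model based on density) continuum model of toluene at B3LYP-D3(BJ)/def2-SVP, in electronic energy, raises the barrier, counted from the separated molecules, by 1.2 kcal/mol. For acetonitrile, going from the gas phase to the SMD (solvation model based on density) continuum model of acetonitrile at B3LYP-D3(BJ)/def2-SVP, in electronic energy, raises the barrier, counted from the separated molecules, by 2.1 kcal/mol.

Finally the barrier itself, across the functionals. With the saddle point and the minima on both sides kept as optimised at B3LYP-D3(BJ)/def2-SVP, the barrier in electronic energy above the separated molecules in the gas phase comes to 19.0 kcal/mol at B3LYP-D3(BJ)/def2-SVP, 17.1 kcal/mol at B3LYP-D3(BJ)/6-31G(d), 18.8 kcal/mol at M06-2X/6-31G(d), 18.2 kcal/mol at PBE0-D3(BJ)/def2-TZVP and 23.7 kcal/mol at ωB97X-D/def2-TZVP. The blind forecast of 26.0 kcal/mol for the barrier in electronic energy above the separated molecules at ωB97X-D/def2-TZVP//B3LYP-D3(BJ)/def2-SVP in the gas phase turned out 2.3 kcal/mol too high.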